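Student: How does the nitrogen end up on the ring carbon that held the oxygen, and what does the calculation say about the climb?

Tutor: Let us go slowly and begin with the groups around the reacting atoms, as drawn here: `CCOc1cn[c:9]([O:2]/[CH:7]=[N:6]/C)nc1>>CCOc1cn[c:9]([N:6](C)[CH:7]=[O:2])nc1`. C9 is a ring carbon with a ring nitrogen on each side, and it carries O2. O2 links C9 to C7, C7 bears one hydrogen and a double bond to N6, and N6 carries a methyl group. An ethoxy group stands on the far side of the ring. Going across the arrow, C9-N6 forms and C9-O2 breaks. O2-C7 rises to a double bond and C7-N6 drops to a single bond.

The step drawn here, read from left to right, is a Chapman rearrangement.

Before any numbers, consider what a forecaster made of these structures. The forecaster reasoned that the two ring nitrogens would make C9 ready to accept N6. It expected C9-N6 to form first and C9-O2 to lengthen afterward. It thought that such a ring could sustain an addition-type structure briefly, so the path should run in two phases, attack and then expulsion. It judged that the large driving force should keep the transition state from being late, and that the cyclic geometry should keep it from being very early, so it should be central. It argued that the cyclic geometry and the temporary disruption of the ring should cost energy, and that the two ring nitrogens should lower that cost.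

Now the path itself: what follows is electronic energy at B3LYP-D3(BJ)/def2-SVP in the gas phase, with each barrier counted from the minimum at the reactant end of the path, wherever nothing else is named. The bond orders are of Wiberg's kind, in the IAO basis.

Take the distances from C9 to N6 and O2: at 2% of the stretch of the path in which the bonds change, the electronic energy at B3LYP-D3(BJ)/def2-SVP in the gas phase is 19.4 kcal/mol above the minimum at the reactant end of the path, with C9-N6 at 2.20 Å (bond order 0.07), C9-O2 at 1.41 Å (0.90).

Where does the transition state lie? The transition state comes at 34% of the stretch of the path in which the bonds change. As for its character, the blind forecast that the transition state would be central holds: at the transition state the two forming and breaking bonds stand, on average, at 44% of their change in bond order; under 40% counts as early and over 60% as late, so it is central; the per cent of the stretch measures something else, the place on the way.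

The climb to this saddle point comes out as a 39.1 kcal/mol barrier at ωB97M-V/def2-TZVP//B3LYP-D3(BJ)/def2-SVP in the gas phase, in electronic energy, above the minimum at the reactant end of the path. Beside it stands a 37.6 kcal/mol barrier at B3LYP-D3(BJ)/def2-SVP in the gas phase, in electronic energy, above the minimum at the reactant end of the path. The blind forecast of 30.0 kcal/mol for the barrier in electronic energy above the minimum at the reactant end of the path at B3LYP-D3(BJ)/def2-SVP in the gas phase was 7.6 kcal/mol too low.

And do C9-N6 and C9-O2 change together or one after the other? The blind forecast that C9-N6 would change before C9-O2 along the path does not hold: along the path C9-N6 and C9-O2 change together. C9-N6 is half changed at 36% of the stretch of the path in which the bonds change, and C9-O2 is half changed at 38% of that stretch. For the shape of the path, the blind forecast that the path would run in two stages does not hold: the path has a single stage.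

Return to C9 and its neighbours N6 and O2: at 76% of the stretch of the path in which the bonds change, the electronic energy at B3LYP-D3(BJ)/def2-SVP in the gas phase is 0.5 kcal/mol below the minimum at the reactant end of the path, with C9-N6 at 1.46 Å (bond order 0.92), C9-O2 at 2.27 Å (0.04). From the point at 76% of that stretch the energy has 19.0 kcal/mol yet to fall to the minimum at the product end of the path. Overall the calculation finds a reaction energy of -19.5 kcal/mol at B3LYP-D3(BJ)/def2-SVP in the gas phase, in electronic energy, between the minima at the two ends of the path.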